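The drawing `C[Si](C)(C)C[C:8]([N-:5][N+:7]#[C:3]C)=[O:6]>>C[Si](C)(C)C[c:8]1[n:5][n:7][c:3](C)[o:6]1` puts a methyl group on C3 and a trimethylsilylmethyl group on C8, whose silicon atom stands one carbon away from C8. O6 is the carbonyl oxygen on C8. C3 is triple-bonded to N7, N7 is bonded to N5 and N5 is bonded to C8, with a positive formal charge on N7 and a negative one on N5.

The step drawn here, read from left to right, is a ring closure of an N-acyl nitrile imine to a 1,3,4-oxadiazole.

Which bonds have to change? In the reactant, O6 and C3 are four bonds apart along the chain O6, C8, N5, N7, C3. One new bond, C3-O6, closes that chain, and no bond is drawn as breaking. The drawn product holds a five-membered ring. The other bonds of the chain are redrawn as well: C3-N7 starts as a triple bond, C8-O6 as a double bond and N5-C8 as a single bond, and each ends as a bond of the ring. The methyl group stays on C3 and the trimethylsilylmethyl group stays on C8.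

How close have C3 and O6 come at the saddle point? The optimised structures have C3-O6 measuring 2.32 Å at the transition state, and then C3-O6 measuring 1.37 Å at the product end of the path.

How much of the new bond exists at that point? Bond orders are Wiberg bond orders in the IAO basis and charges are IAO charges, at B3LYP-D3(BJ)/def2-SVP. The calculation shows a C3-O6 bond order of 0.20 at the transition state, and C3-O6 has made 15% of its change in bond order.

Where between reactant and product does this point lie? The saddle point is early, and the path runs in one stage.

What do the redrawn bonds of the chain look like there? The same structure has a C3-N7 bond order of 2.27 at the transition state, a C8-O6 bond order of 1.60 and an N5-C8 bond order of 1.21.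

Does charge shift on the two atoms that are joining? The computed values for carbon are a charge of 0.09 e on C3 at the reactant end of the path and a charge of 0.18 e on C3 at the transition state. For oxygen the pair is a charge of -0.50 e on O6 at the reactant end of the path and a charge of -0.49 e on O6 at the transition state.

How high is the climb to the saddle point? The level is ωB97M-V/def2-TZVP//B3LYP-D3(BJ)/def2-SVP in the gas phase and the energies are given in free energy (low modes after Grimme, 1 atm), unless something else is named; a barrier is counted from the minimum at the reactant end of the path. The step has a barrier of 5.0 kcal/mol in free energy (low modes after Grimme, 1 atm) above the minimum at the reactant end of the path at ωB97M-V/def2-TZVP//B3LYP-D3(BJ)/def2-SVP in the gas phase.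

Where does the step end? The path closes with a reaction energy of -37.2 kcal/mol in free energy (low modes after Grimme, 1 atm) between the minima at the two ends of the path at ωB97M-V/def2-TZVP//B3LYP-D3(BJ)/def2-SVP in the gas phase.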